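Student: Take the step `O[O:6][C@@H:3](O)[CH:4]=[O:5]>>O[O:6][C@H:4]1[O:5][C@@H:3]1O`: what is its barrier in two kinds of calculation, how does it stand among the other steps of its class, and what do I allow for on a next step of that class?

Tutor: Begin with the groups on the drawing. The reactant is a two-carbon molecule with no formal charge, and C3 and C4 are joined by a single bond. C3 carries a hydrogen, a hydroxyl group and a hydroperoxy group, joined through O6. Its neighbour C4 is an aldehyde carbon, with a hydrogen and the double bond to O5. Two carbon-oxygen bonds form, a carbon-oxygen bond breaks and a carbon-oxygen double bond becomes a single bond: this step and the other members of its class, steps that start from one molecule, taken from two public data sets and computed anew, share this pattern of bonds. In the steps of one class the same bonds change and the same ones share an atom; the members have at most 10 non-hydrogen atoms.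

On this molecule the hydroperoxy group changes carbon: C3-O6 breaks and C4-O6 forms. The carbonyl oxygen O5 takes up a bond to the other carbon: C3-O5 forms, and C4-O5 drops to a single bond. At the saddle point the reacting atoms C3, C4, O5 and O6 form a ring of four atoms. The product is an epoxide, and what is new in it is the three-membered ring of C3, C4 and O5. Each ring carbon bears one hydrogen, C4 now holds the hydroperoxy group, and C3 holds the hydroxyl group alone.

Counted from the minimum at the reactant end of the path: electronic energies, gas phase, geometries from B3LYP-D3(BJ)/def2-SVP throughout. The barrier of this step: 55.5 kcal/mol at B3LYP/def2-SVP; 55.9 kcal/mol at B3LYP-D3(BJ)/def2-SVP; the move, +0.4 kcal/mol. For that change the class's median is -0.2 kcal/mol over 72 steps computed alike; eight of ten lie between -0.8 kcal/mol and +0.4 kcal/mol; this step lies at the upper edge of that span. In the median the class hardly moves, by -0.2 kcal/mol: what matters is the allowance; what carries over to a next step computed alike is the barrier at B3LYP/def2-SVP plus the class's median, with an allowance of 0.6 kcal/mol, as an estimate of the barrier at B3LYP-D3(BJ)/def2-SVP: the sum lay that near in eight of ten or more of the steps counted. This step's own two misses: 0.4 kcal/mol with nothing added, 0.6 kcal/mol with the median added (55.3 kcal/mol against 55.9 kcal/mol); the second is within the allowance; for this one step adding the median widens the miss. This step belongs to the 72 steps counted.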